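Let us start with what the two paths share. Both begin from `Fc1ccc([C:6]([CH2:7][CH2:5][CH:9]=[CH2:1])=[CH2:4])cc1`, a chain of six carbon atoms with a terminal double bond at each end, and the fluorophenyl ring stands on C6. Both end at `Fc1ccc([C:6](=[CH2:7])[CH2:4][CH2:1][CH:9]=[CH2:5])cc1`. Strip the labels off and we have drawn the same molecule again: `C=CCCC(=C)c1ccc(F)cc1`. The whole event, written once, is `Fc1ccc([C:6]([CH2:7][CH2:5][CH:9]=[CH2:1])=[CH2:4])cc1>>Fc1ccc([C:6](=[CH2:7])[CH2:4][CH2:1][CH:9]=[CH2:5])cc1`.

We read the bonds off the drawing. The two methylene ends, C1 and C4, meet, and C1-C4 forms. In the middle of the chain, C5-C7 breaks. Around them the double bonds move over. C9-C5 rises to a double bond and so does C7-C6. C1-C9 drops to a single bond and so does C6-C4. That list is the same for both paths, atom for atom. At the saddle point the reacting atoms form a ring of six atoms, again in both.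

Where, then, is the fork? Only in the shape of that ring. One path goes by the name chair, the other by the name boat. That leaves us with a handful of questions for the board. How close do C1 and C4 come in each shape? How far apart have C5 and C7 moved? How far have the two bonds come in their bond orders? How high is each barrier, counted from the common starting point?

We take the chair to begin with. Its optimised saddle point has lengths of 1.79 Å for C1-C4 and 1.81 Å for C5-C7 at the chair transition state. Distances are one measure, bond orders another, and here the bond orders are of Wiberg's kind, in the IAO basis, at B3LYP-D3(BJ)/def2-SVP. On that measure C1-C4 has covered 69% of the way to its product bond order at the chair transition state, while C5-C7 has covered 33% of the way to its product bond order. Put as a plain statement, at the chair transition state, C5-C7 is less advanced than C1-C4.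

Now the boat. Here the six-atom ring shows lengths of 2.17 Å for C1-C4 and 2.16 Å for C5-C7 at the boat transition state. In bond order, C1-C4 has covered 44% of the way to its product bond order, and C5-C7 has covered 56% of the way to its product bond order.

Next we need energies, and a word on how we count them: what follows is electronic energy at ωB97M-V/def2-TZVP on geometries from B3LYP-D3(BJ)/def2-SVP in the gas phase wherever nothing else is named, with each barrier counted from the reactant at its lowest located minimum. The two sides of the arrow are one and the same compound, and the calculation returns a reaction energy on the chair path of 0.0 kcal/mol in electronic energy between the separate, relaxed molecules of the two sides at ωB97M-V/def2-TZVP//B3LYP-D3(BJ)/def2-SVP in the gas phase. With that settled, where along the way does each saddle point lie? For that, the transition state is central in both paths.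

Then the barriers themselves. Computed from the common zero, from the chair path to the boat path the barrier in electronic energy above the reactant at its lowest located minimum at ωB97M-V/def2-TZVP//B3LYP-D3(BJ)/def2-SVP in the gas phase goes up by 7.8 kcal/mol, from 36.7 kcal/mol to 44.5 kcal/mol. As for the verdict, the chair path is favoured over the boat path, of the paths computed.

What sets the two saddle points apart? We go through it one question at a time. For the bond that forms, C1-C4 at the chair transition state, 1.79 Å, is shorter than that bond at the boat transition state, 2.17 Å. In its bond order, the share of its change in bond order that C1-C4 has made at the chair transition state, 69%, is larger than that at the boat transition state, 44%. For the bond that breaks, the share of its change in bond order that C5-C7 has made at the boat transition state, 56%, is larger than that at the chair transition state, 33%.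

One thing remains on the board. Does the C5-C7 distance at the transition state go along with the barrier in this pair?

In this pair the lower barrier in electronic energy above the reactant at its lowest located minimum at ωB97M-V/def2-TZVP//B3LYP-D3(BJ)/def2-SVP in the gas phase goes with the shorter C5-C7 distance at the transition state.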